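What does this sulfur ring turn into when it opens, and what can I carry over to the next ring of its kind?

Start with the drawing, `C[C:6]1(C)[CH:9]=[C:1](C(F)(F)F)[CH:8]=[CH:4][S:5]1>>C[C:6](C)=[CH:9]/[C:1](C(F)(F)F)=[CH:8]\[CH:4]=[S:5]`, where C6 carries two methyl groups and the trifluoromethyl group sits on C1. As drawn, from left to right, this step is a six-electron ring opening of a 2H-thiopyran, in which the bond from sulfur to the saturated ring carbon breaks, to an open-chain thiocarbonyl compound with a cis middle double bond.

The molecule on the left is a six-membered ring of S5 and five carbons, with two double bonds in it, C9-C1 and C8-C4. C6 bears no hydrogen: its four partners are S5, C9 and the two methyl carbons. S5 has C4 and C6 as its neighbours, and C9, C8 and C4 each bear one hydrogen. The molecule on the right is an open chain running from S5 to C6, with three double bonds alternating with single bonds. S5-C6 breaks. In the product S5 is a terminal atom, bonded to C4 alone. S5-C4 rises to a double bond, the thiocarbonyl group at one end of the chain. C6-C9 rises to a double bond at the other end, where C6 holds its two methyl groups. C1-C8 rises to a double bond, and this one carries the trifluoromethyl group. C9-C1 drops to a single bond, and C8-C4 drops to a single bond.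

Each reaction energy is taken between the reactant and the product, each at its lowest located minimum; the two levels differ in how the energy is computed, not in the structures: the geometries are those of B3LYP-D3(BJ)/def2-SVP; all energies are electronic energies in the gas phase. From M06-2X/def2-TZVP to ωB97M-V/def2-TZVP this step's reaction energy goes from 19.1 kcal/mol to 20.5 kcal/mol: the reaction energy shifts by +1.4 kcal/mol. For this class (290 counted steps), the shift has its median at +1.4 kcal/mol; +0.8 kcal/mol to +1.7 kcal/mol holds eight of ten; among those counted, this step lies inside that span. As to a further step of the class, its reaction energy at M06-2X/def2-TZVP plus 1.4 kcal/mol stands for the one at ωB97M-V/def2-TZVP, with a margin of 0.6 kcal/mol (how far that span reaches from its median); that margin is on the change of level alone. Worked on this step, 19.1 kcal/mol plus 1.4 kcal/mol makes 20.5 kcal/mol: the value at ωB97M-V/def2-TZVP, to the tenth.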